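I start with the drawing: `[C-:7]#[O+:2].[H]/N=C/[C:1](=O)[O:3]C>>[H]/N=C/[C:1](=O)[C:7](=[O:2])[O:3]C`. C1 is a carbonyl carbon. It carries its double-bonded oxygen, the methoxy oxygen O3 and the imine carbon. O3 bears a methyl group. The partner is carbon monoxide, with the formal negative charge on C7 and the formal positive charge on O2. In the product, C7 stands between C1 and O3. So C7-C1 forms, C7-O3 forms, and C1-O3 breaks. C7-O2 is drawn triple on the left and double on the right. The methoxy group has gone from C1 to C7, and the carbon monoxide unit now sits inside the chain. All four changes belong to the same step.

I fix the structures now. The saddle point and the minima on both sides were optimised at B3LYP-D3(BJ)/def2-SVP. Three of the four labelled atoms form a ring at the saddle point, and a bond that changes lies outside it. Every other level here is a single point on those geometries.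

Two questions are open. How high is this saddle point at the level that found it? And what does each single-point level give for the same structures?

I need the convention for the numbers: barriers are counted from the separated molecules; unless something else is named they are given in electronic energy, in the gas phase, at B3LYP-D3(BJ)/def2-SVP. I begin at the geometry's own level, where the calculation gives a barrier of 51.7 kcal/mol in electronic energy above the separated molecules at B3LYP-D3(BJ)/def2-SVP in the gas phase.

Next I take M06-2X/def2-TZVP. On those geometries the calculation yields a barrier of 60.4 kcal/mol in electronic energy above the separated molecules at M06-2X/def2-TZVP//B3LYP-D3(BJ)/def2-SVP in the gas phase. In electronic energy in the gas phase, the change from B3LYP-D3(BJ)/def2-SVP to M06-2X/def2-TZVP//B3LYP-D3(BJ)/def2-SVP raises the barrier, counted from the separated molecules, by 8.7 kcal/mol.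

I move on to ωB97M-V/def2-TZVP. On the same geometries the calculation arrives at a barrier of 58.5 kcal/mol in electronic energy above the separated molecules at ωB97M-V/def2-TZVP//B3LYP-D3(BJ)/def2-SVP in the gas phase. In electronic energy in the gas phase, the change from B3LYP-D3(BJ)/def2-SVP to ωB97M-V/def2-TZVP//B3LYP-D3(BJ)/def2-SVP raises the barrier, counted from the separated molecules, by 6.8 kcal/mol.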